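`C[CH2:6][C:3](O)=[C:5]=O`

Two bonds carry this step: C6-H6 breaks and C5-H6 forms. The reactant `C[CH2:6][C:3](O)=[C:5]=O` is a ketene whose terminal carbon C5 is doubly bonded both to oxygen and to C3. C3 bears a hydroxyl group and is singly bonded to C6, a methylene carbon that holds a methyl group and the hydrogen H6. In the product `C/[CH:6]=[C:3](/O)[CH:5]=O` the former H6 sits on C5, which has become an aldehyde carbon. Between the two drawings C3-C5 drops to a single bond and C3-C6 rises to a double bond, so the carbon-carbon double bond stands one position over in the chain. H6 is handed from C6 to C5 across C3, and the reacting atoms C6, H6, C5 and C3 form a ring of four atoms at the transition state.

The drawings leave several things open. How long are the two bonds to H6 at the saddle point? What share of its change in bond order has each made there? Have the two carbon-carbon bonds of the ring changed along with them? And how high is the barrier for a hydrogen shift through a ring of this size?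

Bond orders (Wiberg, IAO basis) and IAO charges are ours, at B3LYP-D3(BJ)/def2-SVP on the geometries of the RGD1 data set. The saddle point and the energies are that set's own: electronic energies at B3LYP-D3/TZVP in the gas phase, each side as the set optimised it. The set assigned the saddle point to this reaction with a trained classifier, and it reports no path followed from it at a DFT level. In the set the step runs the other way round, from the side told here as the product; the barrier at the set's level is counted from the set's own energies of the saddle point and of the side told here as the reactant.

In the optimised saddle point, C6-H6 at the transition state, 1.51 Å, is longer than C5-H6, 1.40 Å. On the bond orders of these two bonds: C6-H6 has made 57% of its change in bond order at the transition state, and C5-H6 has made 49% of its change in bond order. For the pair, on average the two forming and breaking bonds stand at 53% of their change in bond order. The carbon skeleton of the ring shows a C3-C5 bond order of 1.39 and a C3-C6 bond order of 1.23. As to which side the saddle point looks like, this is a central transition state.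

The energies come next. The calculation finds a 57.8 kcal/mol barrier above the reactant. Comparing the two sides gives a -16.6 kcal/mol reaction energy. The back reaction, from the aldehyde to the ketene, faces a reverse barrier above the product that comes to 74.4 kcal/mol.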